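In `CC/[CH:2]=[N+:3](/C)[O-:8].COC[C:9]#[CH:7]>>CC[C@H:2]1[N:3](C)[O:8][CH:7]=[C:9]1COC` two bonds have to be made, C2-C9 and O8-C7, while C2-N3 drops to a single bond and C9-C7 drops to a double bond. As drawn, from left to right, this step is a 1,3-dipolar cycloaddition of a nitrone to an alkyne. The nitrone `CC/[CH:2]=[N+:3](/C)[O-:8]` supplies three of the reacting atoms, in the chain C2, N3, O8. C2 is joined to N3 by a double bond and bears one hydrogen and an ethyl group. N3 carries a formal positive charge and a methyl group. O8 is bound to N3 alone and carries a formal negative charge. The alkyne `COC[C:9]#[CH:7]` supplies the other two reacting atoms. C7 is its terminal carbon and bears one hydrogen; C9 is its internal carbon and bears a methoxymethyl group, a methylene attached to a methoxy oxygen. The partners join end to end: C2 of the nitrone bonds to the substituted alkyne carbon C9, and O8 bonds to the terminal carbon C7. The opposite pairing, C2 with C7 and O8 with C9, is not the one drawn here. At the saddle point the reacting atoms form a ring of five atoms. The product `CC[C@H:2]1[N:3](C)[O:8][CH:7]=[C:9]1COC` contains a new five-membered ring of C2, N3, O8, C7 and C9, and no atom in it carries a formal charge. The ring's double bond is C9-C7; C9 bears the methoxymethyl group, and C7 bears O8 and its hydrogen. C2 now bears four different substituents, the hydrogen, the ethyl group, N3 and C9, and is a stereocentre.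

Geometries from B3LYP-D3(BJ)/def2-SVP; on them electronic energies in the gas phase, barriers from the separated molecules. +5.3 kcal/mol: by so much this step's barrier moves from B3LYP-D3(BJ)/def2-SVP, 7.4 kcal/mol, to B3LYP-D3(BJ)/def2-TZVP, 12.7 kcal/mol. Over 194 steps of the class, computed alike, that change has a median of +4.6 kcal/mol; its middle eight tenths run from +3.8 kcal/mol to +5.4 kcal/mol: this step lies inside that span. A next step of this class computed alike: its barrier at B3LYP-D3(BJ)/def2-SVP plus the class's median, give or take 0.8 kcal/mol, is what to expect at B3LYP-D3(BJ)/def2-TZVP: it held in eight of ten or more of these steps. Held against this step: the sum, 12.0 kcal/mol, lies 0.7 kcal/mol from the barrier at B3LYP-D3(BJ)/def2-TZVP, 12.7 kcal/mol: inside the allowance.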